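In `[CH:5]#[N+:8][CH2-:2].CC(C)(C)C[C:6]#[CH:9]>>CC(C)(C)C[C:6]1=[CH:9][CH:5]=[N:8][CH2:2]1`, which bonds have to be made and broken between the labelled atoms? The step drawn here, read from left to right, is a 1,3-dipolar cycloaddition of a nitrile ylide to an alkyne. C5-C9 and C2-C6 have to be made, and no bond is drawn as broken. C5-C9 joins the two hydrogen-bearing ends of the molecules, while C2-C6 joins the methylene end of the ylide to the substituted carbon of the alkyne. The triple bond C6-C9 becomes a double bond, and the carbon-nitrogen triple bond of the ylide likewise becomes a double bond. The ylide is a three-atom chain of C5, N8 and C2: C5 bears one hydrogen, N8 carries the formal positive charge, and C2 is a methylene end with the formal negative charge. The alkyne is terminal: C9 bears one hydrogen, and C6 bears a methylene group that leads to a tert-butyl group. The product has a new five-membered ring of C2, C6, C9, C5 and N8, and its atoms carry zero formal charge. In that ring C5 and C9 each bear one hydrogen, C2 bears two hydrogens and C6 bears the side chain. Measured from the separated molecules, the two barriers share one level, B3LYP-D3(BJ)/def2-SVP in the gas phase, which also gave geometries and harmonic frequencies; in this class two molecules meet at the saddle point. Vibrations keep half a quantum each even at absolute zero: the zero-point energy; its change on the way to the saddle point goes into the barrier. This step's barrier is 8.1 kcal/mol in electronic energy and 9.1 kcal/mol with zero-point energy: a correction of +1.0 kcal/mol. 167 steps of the class are counted: their median correction is +0.9 kcal/mol, and four of five run from +0.5 kcal/mol to +1.2 kcal/mol; this step's correction lies inside that range. An estimate for a further step of the class: its electronic barrier and 0.9 kcal/mol on top, give or take 0.4 kcal/mol; at least four counted steps in five bear that out. Applied here the rule yields 9.0 kcal/mol, the calculation 9.1 kcal/mol; that leaves 0.1 kcal/mol, which is inside the margin.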